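Let us begin with what is on the board: `FC(F)(F)/[CH:8]=[CH:1]/[CH:3]=[CH2:9]` and `C/[CH:5]=[CH:7]/C=O`. In the diene, C8 bears the trifluoromethyl group, and C9 at the other end is a bare methylene end. C1 and C3 are the inner carbons. In the dienophile, C5 bears the methyl group and C7 bears the formyl group.

We can join these ends in two ways. The meta pairing forms C9-C7 and C8-C5, and we draw its endo path as `FC(F)(F)/[CH:8]=[CH:1]/[CH:3]=[CH2:9].C/[CH:5]=[CH:7]/C=O>>C[C@@H:5]1[C@@H:8](C(F)(F)F)[CH:1]=[CH:3][CH2:9][C@H:7]1C=O`. The ortho pairing forms C9-C5 and C8-C7, and we draw its endo path as `FC(F)(F)/[CH:8]=[CH:1]/[CH:3]=[CH2:9].C/[CH:5]=[CH:7]/C=O>>C[C@@H:5]1[CH2:9][CH:3]=[CH:1][C@@H:8](C(F)(F)F)[C@H:7]1C=O`. Each pairing also has an exo path, with `C[C@@H:5]1[C@@H:7](C=O)[CH2:9][CH:3]=[CH:1][C@@H:8]1C(F)(F)F` as the exo meta product and `C[C@H:5]1[CH2:9][CH:3]=[CH:1][C@@H:8](C(F)(F)F)[C@@H:7]1C=O` as the exo ortho product. The names go by the formyl group: endo means that it points towards the diene's two inner carbons, exo that it points away from them. On every path C3-C1 rises to a double bond, while C9-C3, C1-C8 and C7-C5 each drop to a single bond. In each transition state the reacting atoms form a ring of six atoms.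

The forecaster reasoned that C9 and C5 should have the larger frontier coefficients. It argued that pairing those two atoms would favour the ortho paths over the meta paths. The forecaster thought that an endo aldehyde should gain some stabilization. The forecaster expected that the trifluoromethyl group would erode that advantage on the ortho paths, with endo ortho still marginally ahead of exo ortho. On the meta paths the forecaster expected that endo meta would lie clearly below exo meta. The forecaster judged that the barriers would rise from endo ortho through exo ortho and endo meta to exo meta.

The setting, unless another is named: electronic energy, ωB97M-V/def2-TZVP//B3LYP-D3(BJ)/def2-SVP, the gas phase, with a barrier measured from the separated molecules. On the sequence of barriers, the blind forecast that the barriers would rise in the order the endo ortho path, the exo ortho path, the endo meta path and the exo meta path does not hold: in rising order of the barrier in electronic energy above the separated molecules at ωB97M-V/def2-TZVP//B3LYP-D3(BJ)/def2-SVP in the gas phase: the endo ortho path, 18.7 kcal/mol, and the exo meta path, 19.4 kcal/mol, and the exo ortho path, 19.5 kcal/mol, about the same; the endo meta path, 20.8 kcal/mol.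

Now we look inside the transition states, and first we fix our terms: by bond order is meant the Wiberg bond order in the IAO basis, by charge the IAO charge, at B3LYP-D3(BJ)/def2-SVP. The transition state is early in all four paths.

We take the ortho paths first. C9-C5 has made 47% of its change in bond order at the transition state of the endo ortho path, and C8-C7 has made 25% of its change in bond order. Put as a comparison, at the transition state of the endo ortho path, C8-C7 is less advanced than C9-C5. Its exo partner gives us the same two bonds to read. C9-C5 has made 45% of its change in bond order at the transition state of the exo ortho path, and C8-C7 has made 28% of its change in bond order. Here C9-C5 is further along than C8-C7 at the transition state of the exo ortho path.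

On the meta paths we read C9-C7 and C8-C5. C9-C7 has made 30% of its change in bond order at the transition state of the exo meta path, and C8-C5 has made 43% of its change in bond order. For the endo partner, C9-C7 has made 29% of its change in bond order at the transition state of the endo meta path, and C8-C5 has made 42% of its change in bond order.

We turn to the charges on C5 and C7, the two dienophile carbons, in two of the transition states. The endo ortho structure has a charge of -0.08 e on C5 at the transition state of the endo ortho path and a charge of -0.18 e on C7. The exo meta structure has a charge of -0.07 e on C5 at the transition state of the exo meta path and a charge of -0.20 e on C7.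

Now we compare the two sides of each reaction. In rising order of the reaction energy in electronic energy between the separate, relaxed molecules of the two sides at ωB97M-V/def2-TZVP//B3LYP-D3(BJ)/def2-SVP in the gas phase: the exo meta path, -43.0 kcal/mol, and the exo ortho path, -43.0 kcal/mol, about the same; the endo meta path, -41.8 kcal/mol, and the endo ortho path, -41.0 kcal/mol, about the same.

We come back to the barriers of the endo ortho and exo meta paths. The calculation also has a barrier of 11.2 kcal/mol in electronic energy above the separated molecules at B3LYP-D3(BJ)/def2-SVP in the gas phase on the endo ortho path, and beside it a barrier of 11.7 kcal/mol in electronic energy above the separated molecules at B3LYP-D3(BJ)/def2-SVP in the gas phase on the exo meta path. On our home setting, the barrier in electronic energy above the separated molecules at ωB97M-V/def2-TZVP//B3LYP-D3(BJ)/def2-SVP in the gas phase of the endo ortho path and that of the exo meta path lie 0.7 kcal/mol apart, which counts as about the same, and the endo ortho path and the exo meta path lie too close to name a winner.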